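Which groups sit at the reacting atoms? The reaction as drawn is `[CH3:1][OH:8].Clc1ccc([N:6]=[CH2:4])cc1>>[CH2:1]=[O:8].Clc1ccc([NH:6][CH3:4])cc1`. The step drawn here, read from left to right, is an uncatalysed transfer of two hydrogens from an alcohol to an imine.

On the left, `[CH3:1][OH:8]` is methanol. Its carbon, C1, bears three hydrogens, H1 among them, and is joined to O8, which bears H8. The hydroxyl group is the only group on C1. The partner, `[CH2:4]=[N:6]c1ccc(Cl)cc1`, is an imine. Its carbon, C4, is a methylene end with two hydrogens and a double bond to N6. N6 has one substituent, a benzene ring, and a chlorine stands on that ring para to the nitrogen. The ring carbons and the chlorine take part in none of the bond changes.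

Which atoms give up hydrogen? Both hydrogens come from methanol, one from carbon and one from oxygen, and these two atoms are neighbours. H1-C1 breaks and O8-H8 breaks, and C1-O8 rises to a double bond.

Which atoms take the hydrogens up? They are neighbours as well: C4 and N6, joined by the double bond of the imine. H1-C4 forms, which puts the hydrogen from C1 on the imine carbon. H8-N6 forms, which puts the hydroxyl hydrogen on the nitrogen. C4-N6 drops to a single bond.

What is new in the products? Formaldehyde, `C=O`, has its carbon-oxygen double bond. The other product, `[CH3:4][NH:6]c1ccc(Cl)cc1`, is a secondary amine: C4 is now a methyl group, and N6 now bears a hydrogen beside that methyl group and the chlorinated ring.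

Barriers from the separated molecules, in electronic energy, in the gas phase, on geometries optimised at B3LYP-D3(BJ)/def2-SVP. This step's barrier reads 28.8 kcal/mol at M06-2X/def2-TZVP and 28.9 kcal/mol at ωB97M-V/def2-TZVP, a move by +0.1 kcal/mol. In its class, 31 steps computed alike, the same change comes to -0.2 kcal/mol in the median and to between -0.7 kcal/mol and +0.4 kcal/mol in eight of ten: this step lies inside that span. A small median move, -0.2 kcal/mol: on a next step of this class computed alike allow for 0.6 kcal/mol around the barrier at M06-2X/def2-TZVP with the median added: so near the sum came to the barrier at ωB97M-V/def2-TZVP in eight of ten or more of these steps. Held against this step: the sum, 28.6 kcal/mol, lies 0.3 kcal/mol from the barrier at ωB97M-V/def2-TZVP, 28.9 kcal/mol: inside the allowance.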